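Bonds to make and break in `CC(C)/[CH:1]=[S+:9]/[O-:5].C[C:2](c1ccco1)=[CH2:4]>>CC(C)[C@H:1]1[S:9][O:5][CH2:4][C@:2]1(C)c1ccco1`: C1-C2 and O5-C4 form, C1-S9 drops to a single bond, C2-C4 drops to a single bond. The step drawn here, read from left to right, is a 1,3-dipolar cycloaddition of a sulfine (a thiocarbonyl oxide) to an alkene.

Note to self: nothing breaks outright here, and C1-S9 and C2-C4 both stay in the product as single bonds. The sulfine is the three-atom partner: C1, S9 and O5 in a row, with a formal plus on S9 and a formal minus on O5. C1 carries one hydrogen and an isopropyl group, and its double bond goes to S9. The alkene is the two-atom partner. C2 carries a methyl group and a furan ring, attached through the ring carbon next to the ring oxygen, and C4 is a bare methylene end. Which ends meet, as drawn: C1, the carbon of the sulfine, bonds to the substituted alkene carbon C2, and O5, at the other end of the three, bonds to the methylene carbon C4. S9 takes no new partner and stays the middle atom of the three. The furan ring, the methyl group and the isopropyl group are bystanders in the drawing, with none of their bonds on the list of changes. At the saddle point the reacting atoms form a ring of five atoms, and the shape is endo. Endo and exo go by the alkene's methyl group here, and not by its aryl group.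

New in the product: a saturated ring of five atoms, running C1, C2, C4, O5, S9, with sulfur and oxygen as neighbours in it and both formal charges gone. C2 now bears four carbon neighbours, and the drawing gives C1 and C2 as stereocentres of defined configuration.

Counted from the separated molecules: electronic energies, gas phase, geometries from B3LYP-D3(BJ)/def2-SVP throughout. 21.8 kcal/mol at B3LYP/def2-SVP, 9.5 kcal/mol at B3LYP-D3(BJ)/def2-SVP: this step's barrier moves by -12.3 kcal/mol between the two. Its class, 423 steps computed alike, has a median of -10.3 kcal/mol for that change, with eight of ten from -12.4 kcal/mol to -8.1 kcal/mol: this step lies inside that span. For a next step of this class computed alike: add the class's median to the barrier at B3LYP/def2-SVP and allow for 2.2 kcal/mol: so near the sum came to the barrier at B3LYP-D3(BJ)/def2-SVP in eight of ten or more of these steps. Tried on this step: 11.5 kcal/mol expected, 9.5 kcal/mol found at B3LYP-D3(BJ)/def2-SVP: off by 2.0 kcal/mol, inside the allowance. Oxidised sulfur needs a larger basis than def2-SVP. With the geometries unchanged, a better level, ωB97M-V/def2-TZVP, gives this step a barrier of 21.5 kcal/mol.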